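Which groups sit on or next to the reacting atoms in `c1cc([CH:6]=[CH2:5])cs1.N#Cc1cccc([C:3](=[O:7])[O:8][OH:1])c1>>c1cc([C@H:6]2[CH2:5][O:1]2)cs1.N#Cc1cccc([C:3]([OH:7])=[O:8])c1`?

The step drawn here, read from left to right, is an epoxidation of an alkene by a peracid (the Prilezhaev reaction).

What stands on the alkene? In `[CH2:5]=[CH:6]c1ccsc1` the double bond joins C5 and C6. C5 is a methylene end with two hydrogens. C6 bears one hydrogen and the thiophene ring, joined directly to a ring carbon of that five-membered ring. One further ring carbon lies between this attachment point and the sulfur.

What stands around the peroxide link? In `N#Cc1cccc([C:3](=[O:7])[O:8][OH:1])c1` the chain runs from the benzene ring through C3 to O8, O1 and H1. C3 is the carbonyl carbon: it bears the ring, a double bond to O7 and a single bond to O8. O1 is the outer oxygen of the peroxide link and carries H1. The cyano group stands on the benzene ring, meta to C3, and is bonded to none of the reacting atoms.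

Which bonds change? O1-O8 breaks and O1-H1 breaks. C5-O1 and C6-O1 form, and C5-C6 drops to a single bond. H1 passes to the carbonyl oxygen: H1-O7 forms, C3-O7 drops to a single bond, and O8-C3 rises to a double bond. All of these changes belong to the same step.

What is new in the products? The alkene has become a three-membered ring of two carbons and one oxygen, and C6, which keeps the thiophene ring and its hydrogen, is drawn as a stereocentre. The peracid has become a carboxylic acid, with the former H1 on O7.

Counted from the separated molecules: electronic energies, gas phase, geometries from B3LYP-D3(BJ)/def2-SVP throughout. This step's barrier is 13.3 kcal/mol at B3LYP/def2-SVP and 9.1 kcal/mol at B3LYP-D3(BJ)/def2-SVP: it moves by -4.2 kcal/mol. Its class, 149 steps computed alike, has a median of -4.3 kcal/mol for that change, with eight of ten from -5.4 kcal/mol to -3.5 kcal/mol: this step lies inside that span. What to allow for on a next step of this class computed alike: 1.1 kcal/mol around the barrier at B3LYP/def2-SVP with the class's median added, as in eight of ten or more of these steps. On this step itself 13.3 kcal/mol with the median added gives 9.0 kcal/mol, 0.1 kcal/mol from the 9.1 kcal/mol at B3LYP-D3(BJ)/def2-SVP: within that allowance.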